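In `Clc1ccc([CH:4]=[N+:2]=[N-:1])cc1.CS[CH:5]=[CH2:3]>>CS[C@@H:5]1[N:1]=[N:2][C@H:4](c2ccc(Cl)cc2)[CH2:3]1` two new bonds have to be made, C4-C3 and N1-C5, and none has to be broken outright. What gives way is bond order: C4-N2 drops to a single bond, and C3-C5 drops to a single bond. N1-N2 is drawn double on both sides of the arrow.

Start with the diazo compound `[N-:1]=[N+:2]=[CH:4]c1ccc(Cl)cc1`. Its chain of three atoms runs C4, N2, N1, with double bonds drawn along it. C4 carries one hydrogen and the para-chlorophenyl ring, N2 bears the formal positive charge and N1 the formal negative charge. The other partner, `[CH2:3]=[CH:5]SC`, is methyl vinyl sulfide: C3 is its methylene end, double-bonded to C5, and C5 carries one hydrogen and the methylthio group.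

The two ends of the chain meet the two ends of the alkene. The C4-C3 bond forms at the methylene end, and N1-C5 forms at the sulfur-bearing carbon. In `CS[C@H:5]1[CH2:3][C@@H:4](c2ccc(Cl)cc2)[N:2]=[N:1]1` the ring runs C5, N1, N2, C4, C3 and back to C5, five atoms in all, so C3 is the methylene lying between the two substituted carbons, and the two nitrogens span them on the other side. The formal charges of the chain are gone from this drawing: N1 and N2 are neutral and joined by a double bond. C4 now bears the chlorophenyl ring, a hydrogen, N2 and C3, while C5 bears the methylthio group, a hydrogen, N1 and C3. Both are drawn as stereocentres. No hydrogen changes its atom: C4 keeps its one, C3 its two, C5 its one. The chlorophenyl ring and the sulfur atom hold no bond that changes.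

At the saddle point the reacting atoms form a ring of five atoms. What remains is the height of that saddle point.

Energies are electronic, at B3LYP-D3(BJ)/def2-SVP; the barrier is counted from the complex of the two partners; each number in a solvent rests on single points at the gas-phase geometries and is set against the gas phase; 0.5 kcal/mol or less counts as about the same. The calculation gives this step a barrier of 18.1 kcal/mol in the gas phase. For acetonitrile, the conductor-like model raises the barrier by 0.2 kcal/mol; SMD leaves it unchanged to the tenth of a kcal/mol: both count as about the same as in the gas phase. C5 keeps its methylthio group through the step, and C4 keeps its chlorophenyl ring. For toluene, the conductor-like model raises the barrier by 0.2 kcal/mol; SMD leaves it unchanged to the tenth of a kcal/mol: both count as about the same as in the gas phase. In the conductor-like model the barrier comes out about the same in acetonitrile and in toluene: 0.0 kcal/mol apart. Charges are IAO charges. The labelled atoms are N1, N2 and C4 of the diazo chain and C3 and C5 of the alkene; at them C4-C3 and N1-C5 form, and C4-N2 and C3-C5 drop to single bonds. At the transition state the labelled atoms bear 0.24 e less charge, signs aside, than at the reactant end of the path. Take 100 steps computed alike whose labelled atoms bear over 0.10 e less charge, signs aside, at the transition state: acetonitrile in the conductor-like model lowers the barrier in 31 of them, leaves it about the same in 36 and raises it in 33; this step is among the 36 with about the same barrier; in SMD acetonitrile leaves this step's barrier about the same.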